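`N#CC[N:1]=[N+:5]=[N-:2].C[C:3](C)=[CH2:4]>>C[C:3]1(C)[N:1](CC#N)[N:5]=[N:2][CH2:4]1`

`N#CC[N:1]=[N+:5]=[N-:2].C[C:3](CO)=[CH2:4]>>C[C@:3]1(CO)[N:1](CC#N)[N:5]=[N:2][CH2:4]1`

The pair shown is made of two reactions of a single class: from left to right as drawn, a 1,3-dipolar cycloaddition of an azide to an alkene each time.

The methyl member and the hydroxymethyl member share their azide, `N#CC[N:1]=[N+:5]=[N-:2]`, whose chain N1, N5, N2 is joined through N1 to a cyanomethyl group, and in each the alkene carbons are C3 and C4, with C4 a methylene end. On the left-hand side stand two separate molecules: the azide and the alkene, `[CH2:4]=[C:3](C)C` in the methyl member and `[CH2:4]=[C:3](C)CO` in the hydroxymethyl member. On the right-hand side stands one molecule, `C[C:3]1(C)[CH2:4][N:2]=[N:5][N:1]1CC#N` in the methyl member and `C[C@@:3]1(CO)[CH2:4][N:2]=[N:5][N:1]1CC#N` in the hydroxymethyl member, with a ring of five atoms: N1, N5, N2, C4 and C3. Two bonds form in each member: N1-C3 and N2-C4. The double bond C3-C4 drops to a single bond, and the double bond N1-N5 drops to a single bond. The formal charges on N5 and N2 are gone on the right-hand side. The one group that is changed sits on C3, an atom whose bonds change. In the methyl member, C3 bears two methyl groups on each side. In the hydroxymethyl member, a hydroxymethyl group replaces one of them, its carbon bonded directly to C3 on each side and its oxygen bonded to that carbon. On the right-hand side of the hydroxymethyl member, C3 carries four different groups and is drawn with one configuration.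

At neither level is a structure relaxed again: reactants and products stand as optimised at B3LYP-D3(BJ)/def2-SVP; two reaction energies within 1.0 kcal/mol of each other are too close to call; otherwise the more negative one is named as the lower; either member's reaction energy is a difference between the separate, relaxed molecules of the two sides: right-hand side less left-hand side; what is compared throughout is the electronic reaction energy in the gas phase.

Taken at B3LYP-D3(BJ)/def2-SVP, the reaction energy is -30.1 kcal/mol in the methyl member's case and -33.8 kcal/mol in the hydroxymethyl member's, so that the hydroxymethyl member lies 3.7 kcal/mol lower.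

At B3LYP-D3(BJ)/def2-TZVP the reaction energy of the methyl member is -23.0 kcal/mol and that of the hydroxymethyl member -25.6 kcal/mol, so that the hydroxymethyl member lies 2.6 kcal/mol lower.

The difference, the hydroxymethyl member's reaction energy less the methyl member's, is itself a reaction energy: that of a formal exchange, the hydroxymethyl member's reaction run forwards and the methyl member's run backwards.

The shifts from B3LYP-D3(BJ)/def2-SVP to B3LYP-D3(BJ)/def2-TZVP are +7.1 kcal/mol (the methyl member) and +8.2 kcal/mol (the hydroxymethyl member); that takes the difference from -3.7 kcal/mol to -2.6 kcal/mol: a change of 1.1 kcal/mol.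

In this class, where 490 pairs of 505 reactions are counted, by size, reaction energies shift by 6.8 kcal/mol in the median and differences change by 0.4 kcal/mol; eight in ten differences change by no more than 0.9 kcal/mol; 350 pairs can be ranked at B3LYP-D3(BJ)/def2-SVP, and at B3LYP-D3(BJ)/def2-TZVP the ranking is unchanged in 299, reversed in 1 and lost, as too close, in 50; that count includes this pair.

On a further pair from this class, carry the difference at B3LYP-D3(BJ)/def2-SVP over unchanged; eight times out of ten the difference at B3LYP-D3(BJ)/def2-TZVP lies within 0.9 kcal/mol of that; the lower member stays the lower in 299 of 350 pairs that can be ranked; for a single reaction energy the median shift is 6.8 kcal/mol, two times the difference's 0.4 kcal/mol or more; the 0.9 kcal/mol reflects how the differences scatter, not how accurate either level is.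

In this pair the difference changes by 1.1 kcal/mol, outside the rule's 0.9 kcal/mol; at B3LYP-D3(BJ)/def2-SVP as at B3LYP-D3(BJ)/def2-TZVP, the lower reaction energy belongs to the hydroxymethyl member.

How often such an estimate holds was counted on some computed cases of the class; for further cases it may hold less often.

B3LYP-D3(BJ)/def2-TZVP puts the reaction energies too high: on the same geometries ωB97M-V/def2-TZVP gives -32.7 kcal/mol for the methyl member and -35.6 kcal/mol for the hydroxymethyl member.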